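`CC(C)c1cc[c:4]([N+:6]#[C-:8])cc1`

Let's begin at the board with what the left-hand structure gives us. C4 is a ring carbon with two ring carbons beside it, and an isopropyl group stands on the ring carbon opposite it. C4 carries N6, and N6 is joined by a triple bond to C8, the terminal atom. N6 has a formal plus charge and C8 a formal minus charge.

We write the whole step on the board: `CC(C)c1cc[c:4]([N+:6]#[C-:8])cc1>>CC(C)c1cc[c:4]([C:8]#[N:6])cc1`.

On the right-hand side, C8 stands on the ring and N6 is the terminal atom, with the triple bond still between them and both formal charges gone. The isopropyl group stays where it was. C4-C8 forms and C4-N6 breaks.

As drawn, from left to right, this step is a rearrangement of an isocyanide to a nitrile.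

We have one saddle point between these two minima, optimised with them at B3LYP-D3(BJ)/def2-SVP. Every other level on our board is a single point on those geometries. What is open? How high is this saddle point at each level, and how far do the numbers differ from one level to the next? What happens to the reaction energy across the same levels?

We need one convention for all that comes: barriers are counted from the reactant at its lowest located minimum; unless something else is named they are given in electronic energy, in the gas phase, at B3LYP-D3(BJ)/def2-SVP.

Let's take the shifts before the barriers themselves. We start with the dispersion term: at B3LYP-D3(BJ)/def2-SVP, in electronic energy, the D3(BJ) dispersion term moves the barrier, counted from the reactant at its lowest located minimum, by 0.2 kcal/mol, which counts as about the same. Now comes a change of basis set alone: set against B3LYP-D3(BJ)/def2-SVP, B3LYP-D3(BJ)/def2-TZVP//B3LYP-D3(BJ)/def2-SVP lowers the barrier, counted from the reactant at its lowest located minimum, by 2.8 kcal/mol, both in electronic energy in the gas phase. Next is a change of functional on the same basis set: set against B3LYP-D3(BJ)/def2-SVP, PBE0-D3(BJ)/def2-SVP//B3LYP-D3(BJ)/def2-SVP moves the barrier, counted from the reactant at its lowest located minimum, by 0.9 kcal/mol, which counts as about the same, both in electronic energy in the gas phase. Two levels remain, and each differs from the geometry's own in both functional and basis set. For the first of them, set against B3LYP-D3(BJ)/def2-SVP, M06-2X/def2-TZVP//B3LYP-D3(BJ)/def2-SVP lowers the barrier, counted from the reactant at its lowest located minimum, by 4.0 kcal/mol, both in electronic energy in the gas phase. For the second, set against B3LYP-D3(BJ)/def2-SVP, ωB97X-D/def2-TZVP//B3LYP-D3(BJ)/def2-SVP lowers the barrier, counted from the reactant at its lowest located minimum, by 3.1 kcal/mol, both in electronic energy in the gas phase.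

Now the barriers themselves, in the same order. Our starting number is a barrier in electronic energy above the reactant at its lowest located minimum at B3LYP-D3(BJ)/def2-SVP in the gas phase that comes to 42.0 kcal/mol. Beside it we write a barrier in electronic energy above the reactant at its lowest located minimum at B3LYP/def2-SVP//B3LYP-D3(BJ)/def2-SVP in the gas phase that comes to 41.8 kcal/mol. The next line holds a barrier in electronic energy above the reactant at its lowest located minimum at B3LYP-D3(BJ)/def2-TZVP//B3LYP-D3(BJ)/def2-SVP in the gas phase that comes to 39.2 kcal/mol. The calculation then has a barrier in electronic energy above the reactant at its lowest located minimum at PBE0-D3(BJ)/def2-SVP//B3LYP-D3(BJ)/def2-SVP in the gas phase that comes to 41.1 kcal/mol. Under that goes a barrier in electronic energy above the reactant at its lowest located minimum at M06-2X/def2-TZVP//B3LYP-D3(BJ)/def2-SVP in the gas phase that comes to 38.0 kcal/mol. The column ends with a barrier in electronic energy above the reactant at its lowest located minimum at ωB97X-D/def2-TZVP//B3LYP-D3(BJ)/def2-SVP in the gas phase that comes to 38.9 kcal/mol.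

Now we turn to the two ends of the step, and we keep the same order. We begin with a reaction energy in electronic energy between the separate, relaxed molecules of the two sides at B3LYP-D3(BJ)/def2-SVP in the gas phase that comes to -19.5 kcal/mol. Beside it stands a reaction energy in electronic energy between the separate, relaxed molecules of the two sides at B3LYP/def2-SVP//B3LYP-D3(BJ)/def2-SVP in the gas phase that comes to -19.7 kcal/mol. Then comes a reaction energy in electronic energy between the separate, relaxed molecules of the two sides at B3LYP-D3(BJ)/def2-TZVP//B3LYP-D3(BJ)/def2-SVP in the gas phase that comes to -21.2 kcal/mol. The next line has a reaction energy in electronic energy between the separate, relaxed molecules of the two sides at PBE0-D3(BJ)/def2-SVP//B3LYP-D3(BJ)/def2-SVP in the gas phase that comes to -20.1 kcal/mol. Under that we put a reaction energy in electronic energy between the separate, relaxed molecules of the two sides at M06-2X/def2-TZVP//B3LYP-D3(BJ)/def2-SVP in the gas phase that comes to -19.5 kcal/mol. The board ends with a reaction energy in electronic energy between the separate, relaxed molecules of the two sides at ωB97X-D/def2-TZVP//B3LYP-D3(BJ)/def2-SVP in the gas phase that comes to -20.7 kcal/mol.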